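How does the step `Br[C:7]#[N+:2][O-:6].Cc1ccc(/[CH:5]=[CH:4]\C)cc1>>Cc1ccc([C@H:5]2[C:7](Br)=[N:2][O:6][C@H:4]2C)cc1` run from its two reactants to the product, and how high is its barrier?

Two bonds have to be made, C7-C5 and O6-C4, and as drawn none has to be broken outright. In the nitrile oxide, C7 carries the bromine and stands in a triple bond to N2, N2 carries a positive formal charge, and O6 carries a negative one. In the alkene, C5 carries the methylphenyl ring, C4 carries the methyl group, and the two are joined by a double bond. As drawn, from left to right, this step is a 1,3-dipolar cycloaddition of a nitrile oxide to an alkene. C5-C4 drops to a single bond. C7-N2 is drawn triple on the left and double on the right. O6-N2 is drawn single on both sides. The new bonds join the ends of the two partners, C7 to C5 and O6 to C4. The product holds a ring of five atoms, in the sequence C5, C7, N2, O6, C4, and both formal charges are gone. Bromine remains on C7, now doubly bonded to N2, the methylphenyl ring remains on C5 and the methyl group on C4.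

Those are the structures; the energies come next. Unless the sentence names something else, read every energy as electronic energy at B3LYP-D3(BJ)/def2-SVP in the gas phase and every barrier as measured from the complex of the two partners. Bond orders are Wiberg bond orders in the IAO basis.

Along the path, the bonds to look at are C7-C5 and O6-C4, and in the calculation the point at 1% of the stretch of the path in which the bonds change has an electronic energy at B3LYP-D3(BJ)/def2-SVP in the gas phase of 8.3 kcal/mol above the complex of the two partners, with 2.59 Å for C7-C5 (bond order 0.05), 2.64 Å for O6-C4 (0.05).

How high is the barrier? The climb comes out as a 13.0 kcal/mol barrier at B3LYP-D3(BJ)/def2-SVP in the gas phase, in electronic energy, above the complex of the two partners. Right beside it stands a 15.5 kcal/mol barrier at ωB97M-V/def2-TZVP//B3LYP-D3(BJ)/def2-SVP in the gas phase, in electronic energy, above the complex of the two partners.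

Where does the transition state lie? The transition state comes at 29% of the stretch of the path in which the bonds change.

How far have the bond changes come there? Judged by how far the bond changes have come at the transition state, 24% on average (under 40% early, over 60% late), the transition state is early; the per cent of the stretch says where it lies on the way, which is another measure. The path has a single stage.

What do C7-C5 and O6-C4 look like on the other side of the transition state? The point at 75% of the stretch of the path in which the bonds change has an electronic energy at B3LYP-D3(BJ)/def2-SVP in the gas phase of 12.4 kcal/mol below the complex of the two partners, with 1.71 Å for C7-C5 (bond order 0.84), 1.93 Å for O6-C4 (0.66).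

From the point at 75% of that stretch the energy has 31.4 kcal/mol yet to fall to the minimum at the product end of the path. The step has a -43.8 kcal/mol reaction energy at B3LYP-D3(BJ)/def2-SVP in the gas phase, in electronic energy, between the minima at the two ends of the path. With the geometries unchanged, a better level, ωB97M-V/def2-TZVP, gives this step a reaction energy of -54.1 kcal/mol.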